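`[H]/[N:8]=[CH:2]\CO.N[CH2:6][CH2:9][OH:3]`

The ring of atoms in which the bonds change has six members at the saddle point of this step, and it runs C2, C6, C9, O3, H3, N8 and back to C2 in the reaction `[H]/[N:8]=[CH:2]\CO.N[CH2:6][CH2:9][OH:3]>>[O:3]=[CH2:9].N[CH2:6][CH:2](CO)[NH2:8]`. In this step, as in every member of its class, a carbon-carbon bond forms, a hydrogen-nitrogen bond forms, a carbon-carbon bond breaks, a hydrogen-oxygen bond breaks, a carbon-oxygen single bond becomes a double bond and a carbon-nitrogen double bond becomes a single bond; the members are steps that start from two molecules, all from a public data set and recomputed here. The class takes in which changing bonds share an atom and leaves out all else in a structure; in size the members go up to 10 non-hydrogen atoms. One partner, `[H]/[N:8]=[CH:2]\CO`, is an imine: N8 carries one hydrogen and is double-bonded to C2, and C2 carries one hydrogen and a hydroxymethyl group. The other partner, `N[CH2:6][CH2:9][OH:3]`, is ethanolamine, a two-carbon chain: C6 bears an amino group and two hydrogens, C9 bears two hydrogens and the oxygen O3, and O3 bears H3. C6-C9 breaks and C6-C2 forms: the carbon bearing the amino group is bonded to the imine carbon in place of C9. O3-H3 breaks and N8-H3 forms, with the hydrogen of the hydroxyl group now on the imine nitrogen. C9-O3 rises to a double bond and C2-N8 drops to a single bond. C9 departs with its two hydrogens as formaldehyde, `[O:3]=[CH2:9]`. The other product, `N[CH2:6][CH:2](CO)[NH2:8]`, is a diamino alcohol in which C2 now bears one hydrogen, the hydroxymethyl group, the aminomethyl group of C6 and N8, an amino nitrogen with two hydrogens. Both barriers count from the separated molecules, at B3LYP-D3(BJ)/def2-SVP, with geometries and harmonic frequencies of that level, as ideal gases at 298.15 K and 1 atm each; in this class two molecules meet at the saddle point. The Gibbs free energy of activation is the electronic barrier plus the changes in zero-point energy and thermal enthalpy, plus the entropy term, which is minus the temperature times the change in entropy. The electronic barrier of this step, 54.8 kcal/mol, becomes 65.0 kcal/mol in free energy: the correction amounts to +10.2 kcal/mol. By itself the entropy term is +12.2 kcal/mol: two molecules that moved freely are one unit at the saddle point, and that motion is now vibration. Among 129 steps of this class the correction runs from +9.9 kcal/mol to +12.4 kcal/mol in four cases of five, with +11.1 kcal/mol as its median; the step told here lies inside that range. For a further step of the class: its electronic barrier plus 11.1 kcal/mol, margin 1.3 kcal/mol: enough in at least four of five counted steps. Checked on this step itself: 65.9 kcal/mol from the rule, 65.0 kcal/mol from the calculation, a distance of 0.9 kcal/mol, inside the margin. On the same geometries the more reliable ωB97M-V/def2-TZVP gives this step an electronic barrier of 66.9 kcal/mol.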